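`N#CC[C@@H:3]1[CH:8]=[CH:1][CH2:6][S@@:7](=O)[O:9]1>>N#CC/[CH:3]=[CH:8]/[CH:1]=[CH2:6].O=[S:7]=[O:9]`

`O=[N+]([O-])c1cccc([C@H:3]2[CH:8]=[CH:1][CH2:6][S@:7](=O)[O:9]2)c1>>O=[N+]([O-])c1cccc(/[CH:3]=[CH:8]/[CH:1]=[CH2:6])c1.O=[S:7]=[O:9]`

The two reactions shown share their class: either one, taken from left to right as drawn, is a retro-hetero-Diels-Alder loss of sulfur dioxide from a sultine to a diene.

The cyanomethyl member and the 3-nitrophenyl member have the same ring on the left-hand side: a six-membered sultine running through C3, C8, C1, C6, S7 and O9, with a double bond between C8 and C1 and a doubly bonded oxygen on S7. That one molecule is all that stands on the left in each case. On the right-hand side stand two molecules: an open-chain diene built on the carbon chain C3, C8, C1, C6, and sulfur dioxide, which holds S7 and O9.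

The ring is open on the right: C6-S7 breaks and C3-O9 breaks. C6-C1 rises to a double bond and C8-C3 rises to a double bond, while C1-C8 drops to a single bond. O9-S7 rises to a double bond.

The one group that is changed is the substituent on C3. In the cyanomethyl member it is joined to C3 through its methylene carbon, which carries the cyano group. In the 3-nitrophenyl member it is joined to C3 through a carbon of a benzene ring, with the nitro group meta to that carbon. On both sides the group stands directly on C3, an atom whose bonds change: on the left C3 also bears O9, and on the right C3 is one end of the diene, with the unsubstituted methylene C6 at the other end.

Two reaction energies within 1.0 kcal/mol of each other are too close to call; otherwise the more negative one is named as the lower; either member's reaction energy is a difference between the separate, relaxed molecules of the two sides: right-hand side less left-hand side; the structures of reactants and products were optimised once, in the gas phase, and both media use them; neither the kind of energy nor the level changes: each number is an electronic reaction energy at B3LYP-D3(BJ)/def2-SVP.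

In the gas phase the cyanomethyl member shows a reaction energy of 14.8 kcal/mol, the 3-nitrophenyl member one of 9.3 kcal/mol; the two differ by 5.5 kcal/mol, with the 3-nitrophenyl member the lower.

In a conductor-like polarizable continuum model of acetonitrile the reaction energy of the cyanomethyl member is 15.9 kcal/mol and that of the 3-nitrophenyl member 9.9 kcal/mol: a difference of 6.0 kcal/mol, and the 3-nitrophenyl member lies lower.

The 3-nitrophenyl member's reaction energy less the cyanomethyl member's equals the energy of an exchange on paper, in which the 3-nitrophenyl member's reaction runs forwards and the cyanomethyl member's backwards.

From the gas phase to the conductor-like model of acetonitrile, +1.1 kcal/mol is the shift of the cyanomethyl member's reaction energy and +0.6 kcal/mol that of the 3-nitrophenyl member's; the difference between the two changes by 0.5 kcal/mol, from -5.5 kcal/mol to -6.0 kcal/mol.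

Within the class (240 counted pairs from 221 reactions), 0.3 kcal/mol is the median size of a difference's change, 0.6 kcal/mol that of a reaction energy's shift; in eight pairs out of ten the change is 0.7 kcal/mol or less; a lower member is named in the gas phase in 132 pairs; in the conductor-like model of acetonitrile that member stays lower in 120, gives way in none, and the call is too close in 12; this pair was itself counted.

On a further pair from this class, the difference in the conductor-like model of acetonitrile can be put equal to the one in the gas phase, a rule that is off by 0.7 kcal/mol or less eight times out of ten; the lower member stays the lower in 120 of 132 pairs that can be ranked; single reaction energies are shifted at least twice as much, 0.6 kcal/mol against 0.3 kcal/mol in the median; the accuracy of the continuum model is not what these counts test.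

Held against that rule, this pair's difference changes by 0.5 kcal/mol, within the rule's 0.7 kcal/mol; the ranking is the same both times: the 3-nitrophenyl member lies lower in the gas phase and in the conductor-like model of acetonitrile.

How often such an estimate holds was counted on some computed cases of the class; for further cases it may hold less often.

The def2-SVP basis is too small for the bonds of oxidised sulfur. The gas-phase reaction energies are better taken from ωB97M-V/def2-TZVP, which on the same geometries gives +9.2 kcal/mol for the cyanomethyl member and +6.1 kcal/mol for the 3-nitrophenyl member.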